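Student: If I quote a barrier for this rearrangement, how does the number depend on the level at which the energy is taken?

Start from the structures. The reactant is `C[C@@H:9](O[C:6](O)=[O:4])[C:2](=O)O`. C9 is a stereocentre that carries a methyl group, a hydrogen, the carboxylic acid carbon C2 and an oxygen. That oxygen links C9 to C6, the carbon of a carbonic acid monoester, which also bears a hydroxyl group and the doubly bonded oxygen O4. The product is `C[C@H:9]1O[C@@:6]1(O)[O:4][C:2](=O)O`. In it C9, its oxygen and C6 make up a three-membered ring, and C2 has moved onto O4 as a new carbonic acid unit.

Reading one drawing against the other gives the list of changes. C9-C2 breaks. C2-O4 forms, so the carboxyl carbon is handed from carbon to oxygen. C9-C6 forms, which closes the small ring. C6-O4 drops to a single bond. At the saddle point the reacting atoms C9, C6, O4 and C2 form a ring of four atoms.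

The saddle point and the minima on both sides were optimised at B3LYP-D3(BJ)/def2-SVP in the gas phase. The other two levels are single points on those same structures. What does each of them do to the barrier, and how high is the barrier in each case?

A convention comes before any energy: what follows is electronic energy at B3LYP-D3(BJ)/def2-SVP in the gas phase wherever nothing else is named, with each barrier counted from the minimum at the reactant end of the path.

Take the shifts to begin with, one level after another. For the step at hand, in electronic energy in the gas phase, the change from B3LYP-D3(BJ)/def2-SVP to M06-2X/def2-TZVP//B3LYP-D3(BJ)/def2-SVP moves the barrier, counted from the minimum at the reactant end of the path, by 0.3 kcal/mol, which counts as about the same. Turning to the third level, in electronic energy in the gas phase, the change from B3LYP-D3(BJ)/def2-SVP to ωB97M-V/def2-TZVP//B3LYP-D3(BJ)/def2-SVP moves the barrier, counted from the minimum at the reactant end of the path, by 0.8 kcal/mol, which counts as about the same.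

Now the barriers themselves, in the same order of levels. On the geometry's own level the climb to the four-atom ring is a barrier in electronic energy above the minimum at the reactant end of the path at B3LYP-D3(BJ)/def2-SVP in the gas phase that comes to 95.8 kcal/mol. The second calculation yields a barrier in electronic energy above the minimum at the reactant end of the path at M06-2X/def2-TZVP//B3LYP-D3(BJ)/def2-SVP in the gas phase that comes to 95.5 kcal/mol. The third yields a barrier in electronic energy above the minimum at the reactant end of the path at ωB97M-V/def2-TZVP//B3LYP-D3(BJ)/def2-SVP in the gas phase that comes to 95.0 kcal/mol.

What separates the two minima at the ends of the path is a question apart. For the geometry's own level the answer is a reaction energy of 38.4 kcal/mol in electronic energy between the minima at the two ends of the path at B3LYP-D3(BJ)/def2-SVP in the gas phase. Next comes a reaction energy of 34.1 kcal/mol in electronic energy between the minima at the two ends of the path at M06-2X/def2-TZVP//B3LYP-D3(BJ)/def2-SVP in the gas phase. The remaining value is a reaction energy of 35.9 kcal/mol in electronic energy between the minima at the two ends of the path at ωB97M-V/def2-TZVP//B3LYP-D3(BJ)/def2-SVP in the gas phase.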